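`CC/[CH:7]=[C:1](\C)[C:9](=[OH+])[CH:3]=[CH2:8]`

A protonated carbonyl group stands at C9 of the cation on the left, flanked by two carbon-carbon double bonds: `CC/[CH:7]=[C:1](\C)[C:9](=[OH+])[CH:3]=[CH2:8]>>CC[C@@H:7]1[CH2:8][CH+:3][C:9](O)=[C:1]1C`. As drawn, from left to right, this step is a Nazarov cyclisation.

The formal positive charge of the reactant is drawn on the oxygen attached to C9. Besides that oxygen, C9 has two carbon neighbours, C1 and C3, and each of them is one end of a double bond. On one side lies an unsubstituted vinyl arm: C3 bears one hydrogen and is double-bonded to C8, a methylene end with two hydrogens. On the other side lies a substituted arm: C1 bears a methyl group and is double-bonded to C7, which bears one hydrogen and an ethyl group. The carbons C8, C3, C9, C1 and C7 thus form an open chain of five atoms, with the methylene group at one end and the ethyl-bearing carbon at the other. The same eight carbon atoms and the same overall charge of plus one appear on both sides of the reaction.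

The new bond C8-C7 forms between the two ends of that chain, so a five-membered carbon ring closes. C8-C3 drops to a single bond, and C1-C7 drops to a single bond. In the ring of the product, C7 is a stereocentre bearing the ethyl group and one hydrogen, and C8 is a ring methylene group. The positive charge is now drawn on C3, which retains one hydrogen. C9 bears a neutral hydroxy group and a double bond to the ring carbon that carries the methyl group.

Barriers from the reactant at its lowest located minimum, in electronic energy, in the gas phase, on geometries optimised at B3LYP-D3(BJ)/def2-SVP. The barrier of this step: 16.0 kcal/mol at B3LYP/def2-SVP; 14.2 kcal/mol at B3LYP-D3(BJ)/def2-SVP; the move, -1.8 kcal/mol. Among the 133 steps of its class computed alike the median move is -1.4 kcal/mol; between -2.2 kcal/mol and -0.6 kcal/mol lie eight of ten: this step lies inside that span. What to allow for on a next step of this class computed alike: 0.8 kcal/mol around the barrier at B3LYP/def2-SVP with the class's median added, as in eight of ten or more of these steps. For this step too the sum came within the allowance: 14.6 kcal/mol, 0.4 kcal/mol from its barrier at B3LYP-D3(BJ)/def2-SVP; taken as it is, the barrier at B3LYP/def2-SVP misses that at B3LYP-D3(BJ)/def2-SVP by 1.8 kcal/mol; this step is itself among the 133 steps counted.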